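`C[C:8](=[CH2:4])[CH-:3][N+:1](c1cccnc1)=[CH2:9]`

C9-C4 is the one bond to be made in `C[C:8](=[CH2:4])[CH-:3][N+:1](c1cccnc1)=[CH2:9]>>C[C:8]1=[CH:3][N:1](c2cccnc2)[CH2:9][CH2:4]1`, and the drawing breaks no bond outright. The step drawn here, read from left to right, is a 1,5-electrocyclisation of a C-vinyl azomethine ylide.

What is the molecule on the left? It is an open chain with two formal charges: N1 carries the plus and its neighbour C3 the minus. N1 is double-bonded to the methylene carbon C9 and also bears a pyridine ring, joined through a ring carbon that is separated from the ring nitrogen by one other carbon. C3 holds one hydrogen and is bonded to C8, which carries a methyl group and a double bond to the methylene carbon C4.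

What is the molecule on the right? It is a neutral dihydropyrrole, with a ring of five atoms. The ring runs from N1 through C3, C8, C4 and C9 and closes back on N1.

Which drawn bonds change besides the new one? N1-C9 drops to a single bond. C8-C4 drops to a single bond as well. C3-C8 rises to a double bond.

What sits at the ends of the new bond? C9 and C4 each carry two hydrogens and no other group. The neighbouring ring atoms hold the substituents: the methyl group on C8, beside C4, and the pyridine ring on N1, beside C9.

All energies are electronic energies in the gas phase; the geometries come from B3LYP-D3(BJ)/def2-SVP and stay the same at both levels; a reaction energy is the difference between the reactant and the product, each at its lowest located minimum.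

At B3LYP-D3(BJ)/def2-SVP this step's reaction energy is -46.6 kcal/mol; at B3LYP-D3(BJ)/def2-TZVP it is -42.5 kcal/mol: a shift of +4.1 kcal/mol.

Within the class, over 124 counted steps, shifts run from +2.3 kcal/mol to +3.9 kcal/mol in eight cases of ten, with a median of +2.9 kcal/mol; among those counted, this step lies over that span.

Given a further step of the class, the reaction energy at B3LYP-D3(BJ)/def2-TZVP is estimated as the one at B3LYP-D3(BJ)/def2-SVP plus 2.9 kcal/mol, with a margin of 1.0 kcal/mol (how far that span reaches from its median); it is the shift's spread that the margin measures: how near either level comes to the true value is another matter.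

Applied to this step, the rule turns -46.6 kcal/mol into -43.7 kcal/mol (plus 2.9 kcal/mol); at B3LYP-D3(BJ)/def2-TZVP the calculation gives -42.5 kcal/mol, a gap of 1.2 kcal/mol, outside the margin.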